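Which end of the dipole ends up bonded to the carbonyl carbon of the ketone? The dipole is `FC(F)[C:8]#[N+:4][S-:5]`: a carbon-nitrogen triple bond with a difluoromethyl group on C8, a formal positive charge on N4 and a formal negative charge on S5. The ketone is `CC[C:2](C1CC1)=[O:7]`, with an ethyl group and a cyclopropyl ring on C2 and a double bond from C2 to O7. Two bonds form on each way of joining these partners, and each product as drawn holds a five-membered ring. What I want from the drawings is the ring that each way leaves behind.

One way round, C8-C2 forms and S5-O7 forms: `FC(F)[C:8]#[N+:4][S-:5].CC[C:2](C1CC1)=[O:7]>>CC[C@@:2]1(C2CC2)[C:8](C(F)F)=[N:4][S:5][O:7]1`. Its ring runs C2, C8, N4, S5, O7, with sulfur between nitrogen and oxygen, and the difluoromethyl group stays on C8. The carbon to dipole carbon path: this way round is one of two ways in which these two partners could add; calculation alone does not settle which way such partners take in an experiment.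

The other way round, the carbon to dipole sulfur path, C8-O7 forms and S5-C2 forms: `FC(F)[C:8]#[N+:4][S-:5].CC[C:2](C1CC1)=[O:7]>>CC[C@:2]1(C2CC2)[S:5][N:4]=[C:8](C(F)F)[O:7]1`. This ring runs C2, S5, N4, C8, O7, with C8 now between nitrogen and oxygen, and C2 carries sulfur and oxygen. Both drawings keep the nitrogen-sulfur link of the dipole. In both, the carbon-nitrogen triple bond of the dipole becomes a double bond in the ring, and C2-O7 drops to a single bond. The two ways differ only in which partner atom meets which.

That leaves three open questions. What does each transition state look like? How high is each barrier, counted from the same two separated molecules? And what separates the two transition states?

The bond orders are of Wiberg's kind, in the IAO basis and the charges are IAO charges, at B3LYP-D3(BJ)/def2-SVP.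

Start with the carbon to dipole carbon path: on average the two forming bonds stand at 39% of their change in bond order at the transition state of the carbon to dipole carbon path. The optimised structure has a synchronicity of 0.83 at the transition state of the carbon to dipole carbon path. The two ketone atoms carry 0.28 e on C2 at the transition state of the carbon to dipole carbon path and -0.48 e on O7.

Now the carbon to dipole sulfur path: on average the two forming bonds stand at 32% of their change in bond order at the transition state of the carbon to dipole sulfur path. This structure has a synchronicity of 0.96 at the transition state of the carbon to dipole sulfur path, and C8-O7 and S5-C2 are about equally far along at the transition state of the carbon to dipole sulfur path. Its two ketone atoms carry 0.34 e on C2 at the transition state of the carbon to dipole sulfur path and -0.44 e on O7. Seen side by side, the transition state is early in both paths.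

On to the barriers. The setting, unless another is named: electronic energy, ωB97M-V/def2-TZVP//B3LYP-D3(BJ)/def2-SVP, the gas phase; a barrier is measured from the separated molecules. In the calculation, from the carbon to dipole sulfur path to the carbon to dipole carbon path the barrier in electronic energy above the separated molecules at ωB97M-V/def2-TZVP//B3LYP-D3(BJ)/def2-SVP in the gas phase goes up by 12.1 kcal/mol, from 6.4 kcal/mol to 18.5 kcal/mol. The carbon to dipole sulfur path is favoured over the carbon to dipole carbon path, of the paths computed.

What separates the two transition states? Bond making comes up for a look here: the mean share of their change in bond order that the two forming bonds have made at the transition state of the carbon to dipole carbon path, 39%, is larger than that at the transition state of the carbon to dipole sulfur path, 32%. The balance between the two new bonds is the next thing to read, and the synchronicity at the transition state of the carbon to dipole carbon path, 0.83, is smaller than that at the transition state of the carbon to dipole sulfur path, 0.96.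

The two rings at the end of the paths also differ. For these products, the reaction energy in electronic energy between the separate, relaxed molecules of the two sides at ωB97M-V/def2-TZVP//B3LYP-D3(BJ)/def2-SVP in the gas phase on the carbon to dipole carbon path, -29.6 kcal/mol, is higher than that on the carbon to dipole sulfur path, -42.6 kcal/mol.

There is a second pair of barriers to set beside the ones above: the barrier in electronic energy above the separated molecules at B3LYP-D3(BJ)/def2-SVP in the gas phase on the carbon to dipole carbon path, 13.9 kcal/mol, is higher than that on the carbon to dipole sulfur path, 3.3 kcal/mol.

Now the atoms of the dipole, with sulfur to begin with: the charge on S5 at the transition state of the carbon to dipole sulfur path, -0.04 e, is more negative than that at the transition state of the carbon to dipole carbon path, 0.29 e. At the other end of the dipole, the charge on C8 at the transition state of the carbon to dipole carbon path, 0.05 e, is more negative than that at the transition state of the carbon to dipole sulfur path, 0.18 e. Does the barrier go along with the charge on C8 at the transition state?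

In this pair the lower barrier in electronic energy above the separated molecules at ωB97M-V/def2-TZVP//B3LYP-D3(BJ)/def2-SVP in the gas phase goes with the more positive charge on C8 at the transition state.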